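Question: for the step below, how high is the barrier at each level of theory applied to one set of geometries, and how far does each value lie from the value at the level of the geometry?

In `FC(F)[CH2:4][OH:8]`, C4 carries a difluoromethyl group, O8, H4 and a second hydrogen, and H8 sits on O8. In `C[C:7](c1ncco1)=[O:1]`, C7 carries a methyl group, the carbonyl oxygen O1 and a ring of five atoms holding one nitrogen and one oxygen, joined to C7 through the ring carbon that stands between those two heteroatoms. On the right of the arrow stand `FC(F)[CH:4]=[O:8]` and `C[C@@H:7](c1ncco1)[OH:1]`.

The step drawn here, read from left to right, is an uncatalysed transfer of two hydrogens from an alcohol to a carbonyl group.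

H4 leaves C4 for C7, and H8 leaves O8 for O1. Read from the labels, H4-C4 and O8-H8 break, while H4-C7 and H8-O1 form. C4-O8 rises to a double bond and C7-O1 drops to a single bond.

The saddle point and the minima on both sides were optimised at B3LYP-D3(BJ)/def2-SVP in gas phase; every other level is a single point on those geometries. How high is the barrier at the geometry's own level, what is the energy balance of the drawn reaction, and what do the other levels make of the same structures?

As a convention for what comes, here the level is B3LYP-D3(BJ)/def2-SVP in the gas phase, energies are told in electronic energy and a barrier is measured from the separated molecules, save where something else is named. Starting from the geometry's own level, the calculation finds a 25.6 kcal/mol barrier at B3LYP-D3(BJ)/def2-SVP in the gas phase, in electronic energy, above the separated molecules. The balance of the drawn reaction comes out as a reaction energy of 11.1 kcal/mol at B3LYP-D3(BJ)/def2-SVP in the gas phase, in electronic energy, between the separate, relaxed molecules of the two sides.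

Take the single point at B3LYP/6-31G(d) next. What does it make of the barrier? The calculation arrives at a 35.1 kcal/mol barrier at B3LYP/6-31G(d)//B3LYP-D3(BJ)/def2-SVP in the gas phase, in electronic energy, above the separated molecules. On the side of the reaction stands a reaction energy of 12.2 kcal/mol at B3LYP/6-31G(d)//B3LYP-D3(BJ)/def2-SVP in the gas phase, in electronic energy, between the separate, relaxed molecules of the two sides. How far is this barrier from the one at the geometry's own level? In electronic energy in the gas phase, the change from B3LYP-D3(BJ)/def2-SVP to B3LYP/6-31G(d)//B3LYP-D3(BJ)/def2-SVP raises the barrier, counted from the separated molecules, by 9.5 kcal/mol.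

The two remaining levels share one basis set under different functionals. Take M06-2X/6-311+G(d,p) next. Single-point energies on the same structures yield a 34.4 kcal/mol barrier at M06-2X/6-311+G(d,p)//B3LYP-D3(BJ)/def2-SVP in the gas phase, in electronic energy, above the separated molecules. For the drawn reaction this single point has a reaction energy of 10.5 kcal/mol at M06-2X/6-311+G(d,p)//B3LYP-D3(BJ)/def2-SVP in the gas phase, in electronic energy, between the separate, relaxed molecules of the two sides. In electronic energy in the gas phase, the change from B3LYP-D3(BJ)/def2-SVP to M06-2X/6-311+G(d,p)//B3LYP-D3(BJ)/def2-SVP raises the barrier, counted from the separated molecules, by 8.8 kcal/mol.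

There remains ωB97X-D/6-311+G(d,p). What is the barrier there? The answer from the calculation is a 34.4 kcal/mol barrier at ωB97X-D/6-311+G(d,p)//B3LYP-D3(BJ)/def2-SVP in the gas phase, in electronic energy, above the separated molecules. The drawn reaction carries a reaction energy of 10.4 kcal/mol at ωB97X-D/6-311+G(d,p)//B3LYP-D3(BJ)/def2-SVP in the gas phase, in electronic energy, between the separate, relaxed molecules of the two sides. In electronic energy in the gas phase, the change from B3LYP-D3(BJ)/def2-SVP to ωB97X-D/6-311+G(d,p)//B3LYP-D3(BJ)/def2-SVP raises the barrier, counted from the separated molecules, by 8.8 kcal/mol.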